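The bonds to be made and broken carry their atom labels in the drawn reaction: `COC(OC)c1cc[c:3](-[c:7]2[n:6][o:1][c:9](=O)[o:4]2)cn1>>COC(OC)c1cc[c:3]([N:6]=[C:7]=[O:4])cn1.O=[C:9]=[O:1]`. The step drawn here, read from left to right, is a loss of carbon dioxide from a dioxazolone to an isocyanate (the Lossen type).

On the left stands a single molecule, `COC(OC)c1cc[c:3](-[c:7]2[n:6][o:1][c:9](=O)[o:4]2)cn1`: a pyridine ring with two substituents. The pyridine carbon next to the ring nitrogen bears a dimethoxymethyl group, a carbon with one hydrogen and two methoxy groups. C3 stands para to that carbon, across the pyridine ring, and one ring carbon with its hydrogen separates C3 from the ring nitrogen. C3 bears a five-membered ring that runs C7, N6, O1, C9, O4 and back to C7.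

C7 is the ring carbon joined to C3, and it sits between N6 and O4. N6 has a double bond to C7 as drawn and a single bond to O1. C9 sits between O1 and O4 and carries a carbonyl oxygen that has no label.

Three bonds break: C3-C7, N6-O1 and C9-O4. One bond forms: C3-N6. C7-O4 rises to a double bond, and O1-C9 rises to a double bond. The bond between N6 and C7 stays in place, drawn double on both sides.

On the right, the five-membered ring is gone. C3 now bears N6, and the new chain on the pyridine ring runs from N6 through C7 to O4, with double bonds along it, in `COC(OC)c1ccc(N=C=O)cn1`. C9 now stands apart from that molecule, with double bonds to O1 and to the unlabelled oxygen, in `O=C=O`. The dimethoxymethyl group and the pyridine ring are drawn the same on both sides.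

Counted from the reactant at its lowest located minimum; in this class one molecule passes through the saddle point; all at B3LYP-D3(BJ)/def2-SVP in the gas phase, the geometries and harmonic frequencies too. Zero-point energy is what a molecule's vibrations keep at absolute zero; a barrier takes in its change from starting point to saddle point. A correction of -3.1 kcal/mol leads from 41.8 kcal/mol in electronic energy to 38.7 kcal/mol with zero-point energy. Four in five of 233 counted reactions of the class show a correction from -3.3 kcal/mol to -3.0 kcal/mol, median -3.2 kcal/mol. Taking 3.2 kcal/mol off the electronic barrier of each of these reactions gave the one with zero-point energy to within 0.2 kcal/mol in at least four cases in five: the margin to keep. For this reaction the median correction gives 38.6 kcal/mol, the computed barrier 38.7 kcal/mol: a gap of 0.1 kcal/mol, inside the margin.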